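A: Two bonds have to break in `CO[C:4]1=[C:9](Cl)[CH2:6][O:7][C:1](=O)[CH2:5]1>>CO[C:4]([C:9](Cl)=[CH2:6])=[CH2:5].O=[C:1]=[O:7]`: C5-C1 and C6-O7.

B: And what has to be made?

A: No link appears between atoms that were apart. C5-C4 rises to a double bond, C9-C6 rises to a double bond and O7-C1 rises to a double bond, while C4-C9 drops to a single bond.

B: Where do the substituents stand?

A: The drawn ring has six atoms: C4, C9, C6, O7, C1 and C5. The methoxy group stays on C4 and the chlorine stays on C9. C1 leaves with O7 and its carbonyl oxygen as carbon dioxide.

A: The step drawn here, read from left to right, is a retro-hetero-Diels-Alder loss of carbon dioxide from a 3,6-dihydro-2-pyranone to a diene.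

B: Where was the geometry found?

A: The saddle point and the minima on both sides were optimised at B3LYP-D3(BJ)/def2-SVP in the gas phase. Every other level here is a single point on those structures.

B: Then two questions are open. How far does the barrier differ from one level to another? And does the reaction energy keep its sign at each of them?

A: Before any number, the convention. Barriers are counted from the reactant at its lowest located minimum; unless something else is named they are given in electronic energy, in the gas phase, at B3LYP-D3(BJ)/def2-SVP.

B: Begin with the shifts, one level at a time.

A: Going from B3LYP-D3(BJ)/def2-SVP to B3LYP/6-31G(d)//B3LYP-D3(BJ)/def2-SVP, in electronic energy in the gas phase, lowers the barrier, counted from the reactant at its lowest located minimum, by 1.1 kcal/mol.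

B: And the same basis set with the dispersion term?

A: Going from B3LYP-D3(BJ)/def2-SVP to B3LYP-D3(BJ)/6-31G(d)//B3LYP-D3(BJ)/def2-SVP, in electronic energy in the gas phase, lowers the barrier, counted from the reactant at its lowest located minimum, by 1.9 kcal/mol.

B: Now a different functional on that basis set.

A: Going from B3LYP-D3(BJ)/def2-SVP to M06-2X/6-31G(d)//B3LYP-D3(BJ)/def2-SVP, in electronic energy in the gas phase, raises the barrier, counted from the reactant at its lowest located minimum, by 7.5 kcal/mol.

B: That leaves one level.

A: Going from B3LYP-D3(BJ)/def2-SVP to ωB97M-V/def2-TZVP//B3LYP-D3(BJ)/def2-SVP, in electronic energy in the gas phase, raises the barrier, counted from the reactant at its lowest located minimum, by 3.2 kcal/mol.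

B: Those are differences. What are the barriers themselves?

A: In the same order, with the geometry's own level in front, keeping the structures of the saddle point and of the minima on both sides as B3LYP-D3(BJ)/def2-SVP gave them, the barrier in electronic energy above the reactant at its lowest located minimum in the gas phase is 32.5 kcal/mol at B3LYP-D3(BJ)/def2-SVP, 31.4 kcal/mol at B3LYP/6-31G(d), 30.6 kcal/mol at B3LYP-D3(BJ)/6-31G(d), 40.0 kcal/mol at M06-2X/6-31G(d) and 35.8 kcal/mol at ωB97M-V/def2-TZVP.

B: Now the other end of the step, the diene and carbon dioxide as separate molecules. What lies between the two sides?

A: The calculation has a reaction energy in electronic energy between the separate, relaxed molecules of the two sides at B3LYP-D3(BJ)/def2-SVP in the gas phase that comes to -1.4 kcal/mol. Next comes a reaction energy in electronic energy between the separate, relaxed molecules of the two sides at B3LYP/6-31G(d)//B3LYP-D3(BJ)/def2-SVP in the gas phase that comes to -4.5 kcal/mol.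

B: And with the dispersion term on that basis set?

A: There the step shows a reaction energy in electronic energy between the separate, relaxed molecules of the two sides at B3LYP-D3(BJ)/6-31G(d)//B3LYP-D3(BJ)/def2-SVP in the gas phase that comes to -0.1 kcal/mol.

B: The two remaining levels?

A: One of them brings a reaction energy in electronic energy between the separate, relaxed molecules of the two sides at M06-2X/6-31G(d)//B3LYP-D3(BJ)/def2-SVP in the gas phase that comes to 3.2 kcal/mol. The other brings a reaction energy in electronic energy between the separate, relaxed molecules of the two sides at ωB97M-V/def2-TZVP//B3LYP-D3(BJ)/def2-SVP in the gas phase that comes to -3.0 kcal/mol.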